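What happens to the barrier of this cycloaddition when the methyl group on one alkene carbon is swapped for a trifluoromethoxy group?

Start with the drawings. The dipole is `C/[N:3]=[N+:8](\C)[N-:1]C(=O)C(F)(F)F`, three nitrogens in a row. N3 and the middle atom N8 each carry a methyl group, and N1 carries the trifluoroacetyl group. One member brings the alkene `C/C=C/OC(F)(F)F`, the other brings `C/C=C/C`. The whole change, for the trifluoromethoxy member, is drawn as `C/[N:3]=[N+:8](\C)[N-:1]C(=O)C(F)(F)F.C/[CH:2]=[CH:4]/OC(F)(F)F>>C[N:3]1[N:8](C)[N:1](C(=O)C(F)(F)F)[C@H:4](OC(F)(F)F)[C@H:2]1C`.

Two bonds form, N3-C2 and N1-C4, closing a ring of five atoms. Both alkenes have a methyl group on C2. The group that varies stands directly on C4, an atom that gains a bond, and in the trifluoromethoxy member C4 is bonded to oxygen.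

The forecaster reasoned that trifluoromethoxy would act as a strong inductive acceptor and only a weak pi donor. It reasoned that the group would lower both frontier levels of the alkene and polarize the double bond, with C2 the richer carbon and C4 the poorer one. The forecaster expected N3 to reach for C2 and N1 to close onto C4. It thought an uneven transition state of this kind would be cheaper than an even one. The forecaster also expected the oxygen lone pair to help at C4. The forecaster concluded that the trifluoromethoxy alkene would have the lower barrier, and it guessed a figure for the gap.

Unless something else is named, barriers are counted from the separated molecules and given in electronic energy, in the gas phase, at ωB97M-V/def2-TZVP//B3LYP-D3(BJ)/def2-SVP. On the direction of the effect, the blind forecast that the trifluoromethoxy member would have the lower barrier holds: the barrier in electronic energy above the separated molecules at ωB97M-V/def2-TZVP//B3LYP-D3(BJ)/def2-SVP in the gas phase for the methyl member, 11.3 kcal/mol, is higher than that for the trifluoromethoxy member, 9.0 kcal/mol. The blind forecast of 2.0 kcal/mol for the gap by which the trifluoromethoxy member would lie below the other, both barriers taken in electronic energy above the separated molecules at ωB97M-V/def2-TZVP//B3LYP-D3(BJ)/def2-SVP in the gas phase, came out 0.3 kcal/mol too small, which counts as a hit. Set side by side, the barrier in electronic energy above the separated molecules at ωB97M-V/def2-TZVP//B3LYP-D3(BJ)/def2-SVP in the gas phase of the trifluoromethoxy member lies 2.3 kcal/mol below that of the methyl member.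

Now look at each member's transition state. The varied group stands on C4. The bond to ask about next is N1-C4, and then N3-C2 on the neighbouring carbon. The bond orders are of Wiberg's kind, in the IAO basis, at B3LYP-D3(BJ)/def2-SVP. How far has each bond come, and how evenly? The two members are about the same in the mean share of their change in bond order that the two forming bonds have made, the share of its change in bond order that N3-C2 has made, the share of its change in bond order that N1-C4 has made and the synchronicity, all at the transition state. The transition state is early in both members.

Where does the step end? The products are `C[C@@H]1[C@@H](OC(F)(F)F)N(C(=O)C(F)(F)F)N(C)N1C` and `C[C@@H]1[C@@H](C)N(C(=O)C(F)(F)F)N(C)N1C`. Between the two sides of the step, the reaction energy in electronic energy between the separate, relaxed molecules of the two sides at ωB97M-V/def2-TZVP//B3LYP-D3(BJ)/def2-SVP in the gas phase for the methyl member, -46.0 kcal/mol, and that for the trifluoromethoxy member, -46.5 kcal/mol, are about the same.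

One last question is how far the effect hangs on the method. The barrier in electronic energy above the separated molecules at B3LYP-D3(BJ)/def2-SVP in the gas phase for the trifluoromethoxy member, 0.9 kcal/mol, is lower than that for the methyl member, 3.9 kcal/mol.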